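Which groups sit on the reacting atoms of `CCOC(=O)[C:8]1([O:4][C:9](SC)=[S:6])CC[CH2:5]1>>CCOC(=O)[C:8]1=[CH:5]CC1.CS[C:9](=[O:4])[SH:6]`?

As drawn, from left to right, this step is a Chugaev elimination.

C8 is a ring carbon that carries the ethyl ester group and O4. O4 leads on to C9, which bears a methylthio group and a double bond to S6. Beside C8 in the ring stands C5, a methylene carbon with H5 and one further hydrogen.

What is each molecule on the two sides? The left side is one molecule, `CCOC(=O)[C:8]1([O:4][C:9](=[S:6])SC)CC[CH2:5]1`, whose ring has four carbons, all joined by single bonds. The right side has two molecules. The first, `CCOC(=O)[C:8]1=[CH:5]CC1`, is a cyclobutene with the ethyl ester group on C8. The second, `CS[C:9](=[O:4])[SH:6]`, has C9 bound to O4, to S6 and to the methylthio group, and S6 now bears the former H5.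

Which bonds are new and which are gone? H5 passes from C5 to S6: H5-S6 forms and H5-C5 breaks. C8-O4 breaks as well, and O4 stays on C9. C5-C8 rises to a double bond. O4-C9 rises to a double bond. C9-S6 drops to a single bond.

The geometries come from B3LYP-D3(BJ)/def2-SVP and stay the same at both levels; by reaction energy is meant the difference between the separate, relaxed molecules of the two sides; electronic energies in the gas phase are used throughout. This step's reaction energy is 20.0 kcal/mol at B3LYP-D3(BJ)/def2-SVP and 13.5 kcal/mol at B3LYP-D3(BJ)/def2-TZVP, a shift of -6.5 kcal/mol. Within the class, over 224 counted steps, the shift has a median of -6.0 kcal/mol, eight of ten from -7.4 kcal/mol to -5.0 kcal/mol; this step, one of those counted, lies inside that span. With a further step of this class in hand, take 6.0 kcal/mol off the value at B3LYP-D3(BJ)/def2-SVP, and the result estimates that step's reaction energy at B3LYP-D3(BJ)/def2-TZVP, allowing 1.4 kcal/mol, that span's farthest reach from its median; that margin is on the change of level alone. On this step: 20.0 kcal/mol less 6.0 kcal/mol gives 14.0 kcal/mol, where B3LYP-D3(BJ)/def2-TZVP gives 13.5 kcal/mol, a gap of 0.5 kcal/mol, inside the margin; without the median shift the two values lie 6.5 kcal/mol apart.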